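Take the drawing as a chemist gets it: `CCOc1c(cc(S(=O)(=O)N2CCN(CC2)C)cc1)-c1nc2[c:5]([CH:2]=[CH2:1])c(OC)cc(c2c(=O)[nH]1)O.[C:7](C)(C)C>>c1c(OCC)c(-c2nc3[c:5](c(OC)cc(c3c(=O)[nH]2)O)[CH:2][CH2:1][C:7](C)(C)C)cc(c1)S(N1CCN(CC1)C)(=O)=O`. The forecaster's first thought was that the tert-butyl radical should add at C1 and leave a radical at C2 that would spread into the fused ring. The forecaster reasoned that a new carbon-carbon sigma bond in place of a pi bond should release energy. It concluded that the transition state should come early, with a long C1-C7. The forecaster pictured a nucleophilic radical with a high-lying singly occupied orbital. It assumed that the ring nitrogens and the carbonyl group would help that radical somewhat, and it judged the neighbouring methoxy group a slight push the other way. Neither effect should be large. The methoxy group was also expected to twist the vinyl group a little, which would cost some conjugation at the saddle point. The forecaster expected the three methyl groups of the radical to press against the hydrogens at C1, and that should keep the forming bond fairly long.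

For the barrier, the forecaster reasoned that the radical would lie against the large aromatic surface before reacting and gain attraction there. It argued that part of this attraction would be lost at the vinyl terminus, so the barrier counted from that resting place should be larger than one counted from separated partners.

What happens here is an addition of a carbon radical at the methylene end of a vinyl arene.

Numbers mean gas-phase electronic energy, counted from the two partners' complex.

A neural network potential named OrbMol v2 yielded the energies and geometries.

The calculation arrives at a 6.1 kcal/mol barrier. The blind forecast of 7.5 kcal/mol for the barrier came out 1.4 kcal/mol too high. The step as a whole carries a reaction energy that comes to -26.8 kcal/mol from start to end of the path. The barrier starts from one arrangement and conformer of the partners, and a lower one may exist.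

Now to the bonds around the vinyl group. The drawn double bond C1-C2 becomes a single bond in the product. The three computed pictures have C1-C2 of length 1.33 Å at the reactant end, C1-C2 measuring 1.35 Å at the saddle point and C1-C2 measuring 1.49 Å at the product end of the path. The link between the vinyl group and the ring goes with a C2-C5 length of 1.47 Å at the start of the path, C2-C5 measuring 1.46 Å at the transition state and C2-C5 measuring 1.39 Å in the path's last minimum.

That leaves the new bond. The computed structures have C1-C7 measuring 1.55 Å in the path's last minimum and C1-C7 measuring 2.33 Å in the transition structure. The forecast of 2.35 Å for C1-C7 turned out 0.02 Å too long. The potential approximates ωB97M-V in def2-TZVPD.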